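Take the step as drawn, `[H]/N=[CH:3]/C.[H]/N=[C:2](/C)[OH:6]>>[H]/N=[C:2](C)\[C:3](C)=N/[H].[OH2:6]`, and look at what sits on its two reacting carbons: C2 and C3 each carry a methyl group and a double bond to a nitrogen that bears one hydrogen. What changes in this step is this: a carbon-carbon bond forms, a hydrogen-oxygen bond forms, a carbon-hydrogen bond breaks and a carbon-oxygen bond breaks; the class of this step holds steps that start from two molecules, taken from a public data set and computed anew, that share one pattern of such changes with it. Of a structure only the changing bonds, and which of them have an atom in common, decide on membership; 10 non-hydrogen atoms is the largest member's size.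

What tells the two carbons apart? Their third substituent. In the imine `[H]/N=[CH:3]/C`, C3 carries the hydrogen H3. In `[H]/N=[C:2](/C)[OH:6]`, C2 carries a hydroxyl group through its oxygen O6. Both molecules are neutral as drawn. Where do the bonds change, then? C3-H3 breaks in the imine, and C2-O6 breaks in its partner. C2-C3 forms between the two molecules, and O6-H3 forms as well, which takes H3 from a carbon to an oxygen. Which atoms take part? Two carbons, one oxygen and one hydrogen: at the saddle point, C2, C3, O6 and H3 form a ring of four atoms. And what comes out? In `[H]/N=[C:2](C)\[C:3](C)=N/[H]` the new C2-C3 bond links the two former imine carbons, and each now bears its methyl group, its nitrogen and the other carbon. O6 now bears two hydrogens, the former H3 among them, as the water molecule `O`.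

Geometries from B3LYP-D3(BJ)/def2-SVP; on them electronic energies in the gas phase, barriers from the separated molecules. At M06-2X/def2-TZVP this step's barrier is 83.7 kcal/mol, at ωB97M-V/def2-TZVP 83.1 kcal/mol: a move by -0.6 kcal/mol. That move has a median of -0.8 kcal/mol in its class (72 steps computed alike) and runs from -1.4 kcal/mol to -0.3 kcal/mol in eight of ten: this step lies inside that span. The barrier at ωB97M-V/def2-TZVP of a next step computed alike is estimated by its barrier at M06-2X/def2-TZVP with the class's median added, give or take 0.6 kcal/mol: of the steps counted, eight of ten or more bear that out. Taken as it is, this step's barrier at M06-2X/def2-TZVP misses the one at ωB97M-V/def2-TZVP by 0.6 kcal/mol; once the median is added the distance is 0.2 kcal/mol (the sum: 82.9 kcal/mol): within the allowance. The 72 steps counted include this step.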